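Take the groups at the reacting atoms as your way in, and read them off the drawing: `C[c:5]1[n:11][n:2][cH:10][n:8][n:6]1.N#CC[CH:7]=[CH2:1]>>C[C@:5]12[N:11]=[N:2][C@H:10]([N:8]=[N:6]1)[CH2:1][C@@H:7]2CC#N`. As drawn, from left to right, this step is a Diels-Alder reaction of an azine with an alkene. What sits on the two ring carbons of the azine? C5 carries a methyl group and C10 a hydrogen atom. The azine itself is a six-membered ring of two carbons and four nitrogens. And the alkene? C7 carries a hydrogen atom and a cyanomethyl group, while C1 is a methylene end. What is new on the right? C5-C7 forms, joining the carbon with the methyl group to the carbon with the cyanomethyl group. C10-C1 forms as well, joining the carbon with the hydrogen atom to the methylene end. What is gone? No bond breaks outright, but C7-C1 drops to a single bond, and so do C5-N6, C5-N11, N8-C10 and N2-C10. N6-N8 and N11-N2 each rise to a double bond. What do you have on the right, then? You have one bicyclic molecule with C5 and C10 as its bridgeheads, joined by three bridges of two atoms each: N11 and N2, N6 and N8, C7 and C1. Each reaction energy is taken between the separate, relaxed molecules of the two sides; the geometries come from B3LYP-D3(BJ)/def2-SVP and stay the same at both levels; all energies are electronic energies in the gas phase. The reaction energy of this step is -12.9 kcal/mol at B3LYP/def2-SVP, -22.1 kcal/mol at B3LYP-D3(BJ)/def2-SVP, a shift of -9.2 kcal/mol. For this class (586 counted steps), the same change of level shifts the reaction energy by -10.4 kcal/mol in the median, by -12.3 kcal/mol to -8.6 kcal/mol in eight of ten; among those counted, this step lies inside that span. For a further step in this class, its reaction energy at B3LYP/def2-SVP less 10.4 kcal/mol stands for the one at B3LYP-D3(BJ)/def2-SVP; 1.9 kcal/mol is the margin, as far as that span reaches from the median; that margin is on the change of level alone. This step by the rule: -12.9 kcal/mol less 10.4 kcal/mol comes to -23.3 kcal/mol; at B3LYP-D3(BJ)/def2-SVP the calculation gives -22.1 kcal/mol; the difference, 1.2 kcal/mol, is inside the margin.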